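Faced with `C[C:7]1=[N+:6]([O-:4])CCC1.COC(=O)C[C:5]#[CH:1]>>COC(=O)C[C:5]1=[CH:1][C@@:7]2(C)CCC[N:6]2[O:4]1`, the forecaster reasoned that the methylene group would cut the ester off from the triple bond. The step drawn here, read from left to right, is a 1,3-dipolar cycloaddition of a nitrone to an alkyne. Partner A is `C[C:7]1=[N+:6]([O-:4])CCC1`, which bears O4, N6 and C7, and partner B is `[CH:1]#[C:5]CC(=O)OC`, which bears C1 and C5. C7 carries a methyl group and belongs to a five-membered ring with N6, and O4 sits on N6 with the formal negative charge while N6 bears the formal positive one. C1 is the terminal carbon of the alkyne, bearing its hydrogen, and C5 is the internal carbon, bearing the methylene group that leads to the ester. C7-C1 and O4-C5 are the two bonds that form, C7-N6 drops to a single bond, and the product gains a second five-membered ring. In the product C7 is bonded to the methyl carbon, a ring carbon, N6 and C1, and a double bond joins C1 and C5.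

The alkyne should then behave as an unactivated one, and the electronic push should be weak. The forecaster expected the barrier to be set mostly by the distortion of the two partners and by the cost of building a quaternary carbon at C7. The ring of partner A should help by locking the reactive geometry, but the forecaster concluded that the pairing of an unactivated alkyne with a fully substituted nitrone carbon would fix the free-energy barrier counted from the complex. The forecaster mistook C7 for the nucleophilic end of the dipole, which in a nitrone is the oxygen. For the geometry, the forecaster reasoned from that premise that charge would flow from the nitrone carbon into the alkyne. The oxygen end was thought to follow only once that polarization had developed. The carbon-carbon bond should therefore run ahead of the carbon-oxygen bond, and C7-C1 should be the shorter distance at the saddle point while O4-C5 should remain the longer one. The quaternary character of C7 might slow that lead without erasing it. Both bonds should lie well short of formed, and the alkyne carbons should have only partly bent away. The forecaster concluded that the transition state would sit at a central position on the path.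

The calculation now takes over. Here the level is ωB97M-V/def2-TZVP//B3LYP-D3(BJ)/def2-SVP in the gas phase, energies are told in free energy (low modes after Grimme, 1 atm) and a barrier is measured from the complex of the two partners, save where something else is named. As to the course of the step, the path runs in one stage. Where do the new bonds stand at the saddle point? The optimised structure has C7-C1 measuring 2.16 Å at the transition state; the forecast of 2.18 Å for C7-C1 proved 0.02 Å too long, which counts as a hit. At the oxygen end it has O4-C5 measuring 2.10 Å; the forecast of 2.30 Å for O4-C5 proved 0.20 Å too long. The ring closes with C7-C1 measuring 1.51 Å at the product end of the path and O4-C5 measuring 1.36 Å.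

How far have the bonds come at that point? Bond orders are Wiberg bond orders in the IAO basis and charges are IAO charges, at B3LYP-D3(BJ)/def2-SVP. The new bonds show C7-C1 with a bond order of 0.35 at the transition state and O4-C5 with a bond order of 0.31. Among the bonds already present, the structure has C7-N6 with a bond order of 1.32, C1-C5 with a bond order of 2.47 and N6-O4 with a bond order of 1.22. C7-C1 has made 36% of its change in bond order, and O4-C5 has made 30% of its change in bond order. The pair shows a synchronicity of 0.91 at the transition state. The two forming bonds have made 33% of their change in bond order on average at the transition state; the blind forecast that the transition state would be central does not hold: this is an early transition state.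

What do the frontier orbitals of the partners look like? Partner A has the HOMO of partner A at -5.5 eV at B3LYP-D3(BJ)/def2-SVP and the LUMO of partner A at -0.2 eV at B3LYP-D3(BJ)/def2-SVP. Partner B has the HOMO of partner B at -7.5 eV at B3LYP-D3(BJ)/def2-SVP and the LUMO of partner B at 0.1 eV at B3LYP-D3(BJ)/def2-SVP. Between the two molecules, the gap from the HOMO of partner B to the LUMO of partner A at B3LYP-D3(BJ)/def2-SVP, 7.3 eV, is larger than the gap from the HOMO of partner A to the LUMO of partner B at B3LYP-D3(BJ)/def2-SVP, 5.6 eV. In terms of charge, partner A has given up 0.06 e of charge at the transition state, and partner B has taken up 0.06 e of charge at the transition state. On the oxygen end the charge runs from -0.56 e on O4 at the reactant end of the path to -0.45 e on O4 at the transition state. On the carbon end of the same partner the pair is 0.07 e on C7 at the reactant end of the path and 0.13 e on C7 at the transition state.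

What does it cost the partners to take on their shapes at the saddle point? The electronic distortion energy of partner A at B3LYP-D3(BJ)/def2-SVP in the gas phase, 17.0 kcal/mol, is larger than that of partner B, 11.4 kcal/mol. Their contact there brings an electronic interaction energy of -23.0 kcal/mol between the two distorted partners at the transition state at B3LYP-D3(BJ)/def2-SVP in the gas phase. The step as a whole closes with a reaction energy of -34.4 kcal/mol in free energy (low modes after Grimme, 1 atm) between the minima at the two ends of the path at ωB97M-V/def2-TZVP//B3LYP-D3(BJ)/def2-SVP in the gas phase. What, then, does the passage over the saddle point cost? One set of structures, the saddle point and the minima on both sides as optimised at B3LYP-D3(BJ)/def2-SVP, gives a barrier in free energy (low modes after Grimme, 1 atm) above the complex of the two partners in the gas phase of 21.5 kcal/mol at B3LYP-D3(BJ)/def2-SVP, 21.1 kcal/mol at B3LYP-D3(BJ)/6-31G(d), 19.2 kcal/mol at PBE0-D3(BJ)/def2-SVP, 25.6 kcal/mol at ωB97X-D/6-311+G(d,p) and 23.8 kcal/mol at ωB97M-V/def2-TZVP. The blind forecast of 24.0 kcal/mol for the barrier in free energy (low modes after Grimme, 1 atm) above the complex of the two partners at ωB97M-V/def2-TZVP//B3LYP-D3(BJ)/def2-SVP in the gas phase proved 0.2 kcal/mol too high, which counts as a hit.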